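Which groups sit on or next to the reacting atoms in `C=CC[N+:4](=[CH2:9])[O-:6].O=C(C(F)(F)F)[CH:3]=[CH2:7]>>C=CC[N:4]1[CH2:9][C@@H:3](C(=O)C(F)(F)F)[CH2:7][O:6]1`? In `C=CC[N+:4](=[CH2:9])[O-:6]`, N4 carries three things: an allyl group, a double bond to the methylene carbon C9, and O6. N4 bears the formal positive charge and O6 the formal negative charge. C9 has two hydrogens and no other substituent. In `O=C(C(F)(F)F)[CH:3]=[CH2:7]`, C3 and C7 share a double bond. C7 is a bare methylene end; C3 has one hydrogen and a carbonyl group, whose carbon also bears the trifluoromethyl group.

The step drawn here, read from left to right, is a 1,3-dipolar cycloaddition of a nitrone to an alkene.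

Which atoms of the two molecules become bonded? Two bonds form, C9-C3 and O6-C7. The first joins the methylene carbon of the nitrone to the alkene carbon that holds the carbonyl group. The second joins the nitrone oxygen to the methylene end of the alkene.

Which double bonds of the reactants are lost as drawn? C9-N4 drops to a single bond, and C3-C7 drops to a single bond.

Which parts of the molecules stand outside the change as drawn? The carbon-carbon double bond of the allyl group appears unchanged in the product, as do the carbonyl group and the trifluoromethyl group.

What is new in `C=CC[N:4]1[CH2:9][C@@H:3](C(=O)C(F)(F)F)[CH2:7][O:6]1`? It has a saturated ring of five atoms, closed by the two new bonds, with nitrogen and oxygen as neighbours in it. The formal charges are gone, and C3 is now a stereocentre.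

The geometries come from B3LYP-D3(BJ)/def2-SVP; the barriers, electronic energies in the gas phase, count from the complex of the two partners. This step's numbers are for its exo transition state. From the separated molecules this step's barrier at B3LYP-D3(BJ)/def2-SVP reads -2.2 kcal/mol: the minus sign means that the saddle point lies below them; they first bind to a complex 9.5 kcal/mol below them, and from that complex the barriers here are counted. The depth of the complex is no sharp number here: in a double-zeta basis close partners borrow each other's basis functions, and that lowers both the complex and the transition state by a few kcal/mol against the separated molecules.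

This step's barrier reads 7.3 kcal/mol at B3LYP-D3(BJ)/def2-SVP and 8.9 kcal/mol at B3LYP-D3(BJ)/def2-TZVP, a move by +1.6 kcal/mol. Over 386 steps of the class, computed alike, that change has a median of +2.5 kcal/mol; its middle eight tenths run from +1.7 kcal/mol to +3.1 kcal/mol: this step lies under the lower end of that span. For a next step of this class computed alike: add the class's median to the barrier at B3LYP-D3(BJ)/def2-SVP and allow for 0.8 kcal/mol: in eight of ten or more of these steps the sum lay that near the barrier at B3LYP-D3(BJ)/def2-TZVP. For this step the sum did not come within the allowance: 9.8 kcal/mol, 0.9 kcal/mol from its barrier at B3LYP-D3(BJ)/def2-TZVP; with nothing added the two barriers lie 1.6 kcal/mol apart; this step is itself among the 386 steps counted.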